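How far can the median barrier of a class stand in for the barrier of one of its members? The test case is a single molecule that closes a ring within itself, `CN(N)[NH:4]/[CH:9]=[C:7](\C)C#N>>CN(N)[N@@H+:4]1[CH-:9][C@:7]1(C)C#N`. In the reactant `C/[C:7](C#N)=[CH:9]\[NH:4]N(C)N` the nitrogen N4 carries one hydrogen and is bonded to C9. C9 is joined by a double bond to C7, and C7 bears a methyl group and a cyano group. On its other side N4 is attached to a second nitrogen, which holds a methyl group and an amino group. In the product `CN(N)[N@@H+:4]1[CH-:9][C@:7]1(C)C#N` the atoms N4, C9 and C7 make up a three-membered ring. The drawing places a formal positive charge on N4, which keeps its hydrogen, and a formal negative charge on C9. One bond forms and none breaks: N4-C7 is the new bond. C7-C9 drops to a single bond. The substituents on C7 and on the outer nitrogen stay where they were. At the transition state the reacting atoms form a ring of three atoms.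

How high is the climb to such a ring closure? Before the energies, the convention: unless something else is named, an energy here is an electronic energy at ωB97M-V/def2-TZVP on geometries from B3LYP-D3(BJ)/def2-SVP in the gas phase, and a barrier is counted from the minimum at the reactant end of the path. For this reaction the saddle point corresponds to a barrier of 83.3 kcal/mol in electronic energy above the minimum at the reactant end of the path at ωB97M-V/def2-TZVP//B3LYP-D3(BJ)/def2-SVP in the gas phase. The charged ring at the other end of the path lies at a reaction energy of 66.5 kcal/mol in electronic energy between the minima at the two ends of the path at ωB97M-V/def2-TZVP//B3LYP-D3(BJ)/def2-SVP in the gas phase. As for its place along the path, the saddle point is central.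

What could have been said about this barrier from related reactions alone? That depends on what counts as related.

The class is defined by the bonds that form and change their bond order (N4-C7 forms, and C7-C9 and N4-C9 change their bond order), by one reactant molecule and by the RGD1 data set, computed anew at B3LYP-D3(BJ)/def2-SVP; nothing else is shared by rule. The numbers of the class are counted over 33 of the reactions of this class from the RGD1 data set that we have computed anew, drawn by lot, each with a path of our own that joins its two ends.

The anchor is a median barrier of the class of 62.9 kcal/mol in electronic energy above the minimum at the reactant end of the path. The upper part of the distribution is marked by a 90th-percentile barrier of the class of 87.7 kcal/mol. The products of the class are characterised by a median reaction energy of the class of 52.7 kcal/mol in electronic energy. Applied to the present molecule, the class card's estimate of 62.7 kcal/mol for the barrier in electronic energy above the minimum at the reactant end of the path at ωB97M-V/def2-TZVP//B3LYP-D3(BJ)/def2-SVP in the gas phase, made without this reaction, came out 20.6 kcal/mol too low. What error does the card carry across its own set? The test by omission yields a mean absolute error of 12.5 kcal/mol for the card's own estimate of the barrier in electronic energy (the median of the other members), each member left out in turn, and for 9% of the members the left-out estimate lies within two kcal/mol of the calculated barrier.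

The same question can be put to the geometry: how close has N4 come to C7 at the saddle point? The class shows a median N4-C7 length of 1.84 Å at the transition states of the class and a 10th-percentile N4-C7 length of 1.74 Å. The optimised structure of this reaction has an N4-C7 distance of 1.78 Å at the transition state. For this length, the class card's estimate of 1.85 Å for N4-C7 at the transition state, made without this reaction, came out 0.07 Å too long.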